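How high a barrier does this radical face?

The step as drawn: `c1(C#N)c[c:2]c(cc1)N(C[CH:6]=[CH2:8])C(c1ccc([N+]([O-])=O)o1)=O>>O=[N+]([O-])c1ccc(C(=O)N2C[C@H:6]([CH2:8])[c:2]3c2ccc(c3)C#N)o1`

The drawing shows a five-membered ring closure by an aryl radical onto an allyl group.

Which bonds change? The bond C6-C2 forms. The bond C8-C6 falls to a single bond. In the reactant, C2 is the radical carbon of the benzene ring. In the product, C8 is a methylene end bonded to C6, and the unpaired electron sits on it.

Which groups sit on or next to the reacting atoms? One neighbour of C2 is the ring carbon that bears the nitrogen, and the cyano group stands meta to C2. The nitrogen carries the allyl group, in which C6 is the inner alkene carbon and C8 the terminal one. It also carries a carbonyl group, which joins it to a furan ring with a nitro group. C2 and C6 belong to one molecule, linked through the ring carbon, the nitrogen and the methylene group.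

How far apart are the two carbons at the saddle point, and how long is the alkene bond there? The calculation yields C6-C2 measuring 2.31 Å at the saddle point beside C8-C6 at 1.34 Å at the transition state. The other structures carry a C8-C6 distance of 1.32 Å at the reactant end, a C6-C2 distance of 1.52 Å at the product end of the path and a C8-C6 distance of 1.48 Å at the product end.

What does this geometry cost in energy? For the energies, barriers start from the path's first minimum, in gas-phase free energy (low modes treated after Grimme, 298 K, 1 atm). The source of the coordinates and energies is the neural network potential OrbMol v2. This radical faces a barrier that comes to 2.5 kcal/mol. One initial conformer stands behind the barrier.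

And where does the step finish? The ring closure comes with a -34.7 kcal/mol reaction energy between the minima at either end. The potential approximates ωB97M-V with def2-TZVPD.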